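Trifluoromethyl member: `O=[C:4]1[CH2:1][CH:3]=[CH:8][C@@H:2](C(F)(F)F)[O:6]1>>O=[C:4]=[O:6].FC(F)(F)/[CH:2]=[CH:8]\[CH:3]=[CH2:1]`

4-(trifluoromethyl)phenyl member: `O=[C:4]1[CH2:1][CH:3]=[CH:8][C@H:2](c2ccc(C(F)(F)F)cc2)[O:6]1>>O=[C:4]=[O:6].FC(F)(F)c1ccc(/[CH:2]=[CH:8]\[CH:3]=[CH2:1])cc1`

The pair shown is made of two reactions of a single class: from left to right as drawn, a retro-hetero-Diels-Alder loss of carbon dioxide from a 3,6-dihydro-2-pyranone to a diene each time.

The single change between the two structures is the group on C2: a trifluoromethyl group in the trifluoromethyl member, a 4-(trifluoromethyl)phenyl group in the 4-(trifluoromethyl)phenyl member. The left-hand side of each reaction holds one molecule, a six-membered ring of C4, C1, C3, C8, C2 and O6. C4 is a carbonyl carbon bonded to O6, C1 is a methylene carbon, C3 and C8 share the ring double bond, and C2 carries one hydrogen and the group. The right-hand side holds two molecules: carbon dioxide, made up of C4, O6 and the carbonyl oxygen, and an open-chain diene running C1, C3, C8, C2. The C1-C4 bond is lost and the C2-O6 bond breaks, and the ring is open at both places. O6-C4 rises to a double bond. C1-C3 and C8-C2 each rise to a double bond, and C3-C8 drops to a single bond. C1 becomes the methylene end of the diene, and C2 is its other end. On both sides the group stands directly on C2, an atom whose bonds change. In the trifluoromethyl member, the carbon of the trifluoromethyl group is bonded to C2. In the 4-(trifluoromethyl)phenyl member, a benzene ring carbon is bonded to C2, and the trifluoromethyl group stands further off, on the ring carbon opposite that attachment.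

Gas phase and electronic energy are common to the four reaction energies; the structures of reactants and products were optimised once, at B3LYP-D3(BJ)/def2-SVP, and both levels use them; a reaction energy is, for both members, the difference between the separate, relaxed molecules of the two sides, left-hand side subtracted from right-hand side; lower means further towards the negative; at 1.0 kcal/mol or less apart, two reaction energies are too close to call.

At B3LYP/def2-SVP the reaction energy of the trifluoromethyl member is -2.4 kcal/mol and that of the 4-(trifluoromethyl)phenyl member -6.8 kcal/mol: the 4-(trifluoromethyl)phenyl member is lower in reaction energy by 4.4 kcal/mol.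

For the reaction energy at B3LYP-D3(BJ)/def2-SVP the calculation returns 2.9 kcal/mol for the trifluoromethyl member and -1.1 kcal/mol for the 4-(trifluoromethyl)phenyl member; the difference comes to 4.0 kcal/mol, and the lower value belongs to the 4-(trifluoromethyl)phenyl member.

On paper, the 4-(trifluoromethyl)phenyl member's reaction forwards and the trifluoromethyl member's backwards add up to an exchange, whose energy is the 4-(trifluoromethyl)phenyl member's reaction energy less the trifluoromethyl member's.

From B3LYP/def2-SVP to B3LYP-D3(BJ)/def2-SVP, +5.3 kcal/mol is the shift of the trifluoromethyl member's reaction energy and +5.7 kcal/mol that of the 4-(trifluoromethyl)phenyl member's; the difference reads -4.4 kcal/mol at B3LYP/def2-SVP and -4.0 kcal/mol at B3LYP-D3(BJ)/def2-SVP and so changes by 0.4 kcal/mol.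

The count for this class covers 387 pairs built from 306 reactions: this change of level shifts a reaction energy by 4.5 kcal/mol and the difference within a pair by 0.4 kcal/mol, median sizes; in eight pairs out of ten the difference changes by at most 0.9 kcal/mol; a lower member can be named at B3LYP/def2-SVP in 276 pairs: at B3LYP-D3(BJ)/def2-SVP the same member is lower in 258, the other in none, and the call is too close in 18; this pair was itself counted.

If a further pair from the class is to be judged, carry the difference at B3LYP/def2-SVP over unchanged; eight times out of ten the difference at B3LYP-D3(BJ)/def2-SVP lies within 0.9 kcal/mol of that; of the 276 ranked pairs the ranking survives in 258; the 0.4 kcal/mol of a difference compares with 4.5 kcal/mol for a reaction energy on its own: at least double; the counts compare one setting with the other and give no verdict on either level.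

For this pair the rule is off by 0.4 kcal/mol, a miss within the 0.9 kcal/mol that covers eight pairs in ten; at B3LYP/def2-SVP as at B3LYP-D3(BJ)/def2-SVP, the lower reaction energy belongs to the 4-(trifluoromethyl)phenyl member.

How often such an estimate holds was counted on some computed cases of the class; for further cases it may hold less often.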